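What happens to the barrier of this step between two kinds of calculation, and what should I allow for on a next step like it?

Start with the groups on the atoms that react, in the reaction as drawn: `Cl[C:7]#[N+:1][O-:5].CC[C:9]#[C:3]C(=O)OC>>CC[c:9]1[c:7](Cl)[n:1][o:5][c:3]1C(=O)OC`. The step drawn here, read from left to right, is a 1,3-dipolar cycloaddition of a nitrile oxide to an alkyne.

Look at the nitrile oxide on the left. It is a short chain: chlorine sits on C7, a triple bond joins C7 to N1, and a single bond joins N1 to O5. N1 carries a formal plus charge and O5 a formal minus charge. Chlorine is the one substituent on C7, and O5 is bonded to N1 alone.

Now look at its partner. The alkyne has a triple bond between C9 and C3, and its two ends carry different groups. An ethyl group sits on C9, joined through its methylene carbon. A methyl ester group sits on C3, joined through its carbonyl carbon. Neither alkyne carbon bears a hydrogen.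

Two bonds form in this step. C7-C9 joins the chlorine-bearing carbon to the ethyl-bearing alkyne carbon, and O5-C3 joins the oxygen end of the chain to the ester-bearing alkyne carbon. C7-N1 and C9-C3, both triple on the left, become bonds of a new ring. That five-membered ring in the product holds three carbons, one nitrogen and one oxygen. C7 now bears the chlorine, C9 the ethyl group and C3 the ester group, and N1 and O5 have lost their formal charges.

Both barriers are electronic energies in the gas phase, counted from the separated molecules, on geometries from B3LYP-D3(BJ)/def2-SVP. At B3LYP/def2-SVP this step's barrier is 12.7 kcal/mol, at B3LYP-D3(BJ)/def2-SVP 6.1 kcal/mol: a move by -6.6 kcal/mol. For that change the class's median is -6.7 kcal/mol over 107 steps computed alike; eight of ten lie between -8.5 kcal/mol and -5.2 kcal/mol; this step lies inside that span. In eight of ten or more of these steps the class's median, added to the barrier at B3LYP/def2-SVP, gave the barrier at B3LYP-D3(BJ)/def2-SVP to within 1.8 kcal/mol: on a next step of the class computed alike allow for that much. This step's own sum, 6.0 kcal/mol, misses its barrier at B3LYP-D3(BJ)/def2-SVP by 0.1 kcal/mol: within the allowance.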